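Start with what the drawing shows. The reactant `C[C:5](C)=[C:1](O)/[CH:6]=[CH:7]\O` is an open chain of four carbons, C5, C1, C6 and C7, drawn with two double bonds. C5 carries two methyl groups. C1 carries a hydroxyl group. C6 has only a hydrogen, and C7 at the other end of the chain has a hydrogen and a second hydroxyl group. The product `C[C:5]1(C)[C:1](O)=[CH:6][CH:7]1O` keeps every one of these groups where it was, but the chain is now a four-membered carbon ring.

The bookkeeping is short. The two chain ends are joined, so C5-C7 forms. C1-C5 drops to a single bond. C7-C6 drops to a single bond as well. C1-C6 rises to a double bond. In the product C5 is a ring carbon with four carbon neighbours, and C7 is a ring carbon that holds the hydroxyl group and a hydrogen. At the transition state the reacting atoms form a ring of four atoms.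

That leaves the questions a drawing cannot settle. How high is the climb to the saddle point? Where on the way from chain to ring does that saddle point lie? How long is C5-C7 there, and how much of a bond is it? Do the four bond changes come in one go or in separate phases?

Two conventions are needed to read what comes next. For the bonds, by bond order is meant the Wiberg bond order in the IAO basis, by charge the IAO charge. For the energies, barriers are counted from the minimum at the reactant end of the path; unless something else is named they are given in electronic energy, in the gas phase, at B3LYP-D3(BJ)/def2-SVP.

The thing to watch throughout is the gap between the dimethyl carbon and the hydroxyl-bearing end carbon. On the matter of location, the transition state comes at 45% of the stretch of the path in which the bonds change. The state of the molecule at the top is this: 45% into the stretch of the path in which the bonds change, the electronic energy at B3LYP-D3(BJ)/def2-SVP in the gas phase stands at 49.2 kcal/mol above the minimum at the reactant end of the path; C5-C7 is 2.29 Å long (bond order 0.45). As a verdict on the position, judged by how far the bond changes have come, the transition state is central. For the closing bond itself, C5-C7 reaches half of its change at 48% of the stretch of the path in which the bonds change.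

The cost of the ring closure is then a 49.2 kcal/mol barrier in electronic energy above the minimum at the reactant end of the path at B3LYP-D3(BJ)/def2-SVP in the gas phase. A single-point energy on the same geometry yields a 51.2 kcal/mol barrier in electronic energy above the minimum at the reactant end of the path at ωB97M-V/def2-TZVP//B3LYP-D3(BJ)/def2-SVP in the gas phase.

On the question of phases, along the path the bonds change in one stage.

Past the top, the same contact is again the one to look at, together with the energy still held by the molecule on the product side. Further on, 73% into the stretch of the path in which the bonds change, the electronic energy at B3LYP-D3(BJ)/def2-SVP in the gas phase stands at 41.0 kcal/mol above the minimum at the reactant end of the path; C5-C7 is 2.01 Å long (bond order 0.71).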